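`CC(C)/[CH:1]=[CH:9]/[O:4][CH2:6]/[CH:5]=[CH:7]/C>>CC(C)[C@@H:1]([C@@H:7](C)[CH:5]=[CH2:6])[CH:9]=[O:4]`

Which has come furthest at the transition state: the breaking of the bond between the ether oxygen and its allylic methylene carbon, or the making of the carbon-carbon bond between the two distant alkene ends?

As drawn, the starting material is an allyl vinyl ether with an isopropyl group on the vinyl side and a methyl group on the allyl side; the product is an aldehyde with a terminal vinyl group. C1-C7 forms and O4-C6 breaks.

Reactant end of the path, transition state, product end: in that order, the Wiberg orders (IAO basis, at B3LYP-D3(BJ)/def2-SVP) of the bonds that change: C1-C7 0.00, 0.28, 0.95; O4-C6 0.94, 0.33, 0.00; C9-O4 1.07, 1.46, 1.93; C6-C5 1.02, 1.47, 1.98; C1-C9 1.82, 1.46, 0.98; C5-C7 1.92, 1.47, 1.01.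

O4-C6 is the link from the ether oxygen to the methylene carbon, and C1-C7 joins the carbon bearing the isopropyl group to the carbon bearing the methyl group; among the bonds that form or break the one furthest along at the transition state is O4-C6, which breaks, at 66% of its change in bond order; the one least far along is C1-C7, which forms, at 29%.

A synchronicity of 1 would mean that the bonds that form or break (C1-C7 and O4-C6) have all gone through the same share of their change in bond order at the transition state; it is 0.62, and the bonds that only change their order are not counted in it.

Again reactant end, transition state, product end of the path: the labelled atoms' IAO charges, at B3LYP-D3(BJ)/def2-SVP, in e: C1 -0.23, -0.18, -0.15; C9 0.05, 0.15, 0.27; O4 -0.33, -0.43, -0.37; C6 -0.04, -0.14, -0.30; C5 -0.16, -0.17, -0.12; C7 -0.12, -0.06, -0.08.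

C6 is the methylene carbon that becomes the terminal alkene carbon of the product, and O4 is the ether oxygen that becomes the aldehyde oxygen; on the way to the transition state C6 and O4 have become more negative by 0.10 e and 0.10 e: the two largest such shifts among the labelled atoms.

C9 is the vinyl carbon attached to oxygen, the aldehyde carbon of the product, and the largest shift toward positive charge among the labelled atoms on the way to the transition state is C9's: 0.10 e.

Reactant end of the path, transition state, product end: in that order, the sum of the Wiberg orders of the changing bonds that end at one atom: C6 (O4-C6 and C6-C5): 1.96, 1.80, 1.98, the transition state's the lowest of the three; O4 (O4-C6 and C9-O4): 2.01, 1.79, 1.93, the transition state's the lowest of the three; C9 (C9-O4 and C1-C9): 2.89, 2.92, 2.91, all three within 0.10 of each other.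

The six reacting atoms form a boat-shaped ring at the transition state, and for reaching it from the allyl vinyl ether the calculation gives a barrier in electronic energy above the reactant at its lowest located minimum at ωB97M-V/def2-TZVP//B3LYP-D3(BJ)/def2-SVP in the gas phase that comes to 38.4 kcal/mol.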